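In `C[C:7](C)=[N+:6]=[N-:3].CO[C:8](C)=[CH2:4]>>CO[C@:8]1(C)[N:3]=[N:6][C:7](C)(C)[CH2:4]1` the bonds to be made are C7-C4 and N3-C8, and C7-N6 and C4-C8 each drops to a single bond. As drawn, from left to right, this step is a 1,3-dipolar cycloaddition of a diazo compound to an alkene. Nothing in the drawn structures breaks outright: each of the two reactants stays whole, and all of their atoms reappear in the product `CO[C@@]1(C)CC(C)(C)N=N1`. The diazo compound `C[C:7](C)=[N+:6]=[N-:3]` offers a chain of three atoms, C7, N6 and N3. C7 carries two methyl groups and has no hydrogen atom of its own; it is doubly bonded to N6, which bears a formal positive charge. N3 stands at the end of the chain, bears a formal negative charge and carries no substituent. The nitrogen-nitrogen bond is drawn double in this reactant and double again in the product. The alkene `CO[C:8](C)=[CH2:4]` offers two atoms, C4 and C8, joined by the double bond. C4 is a methylene end with two hydrogen atoms and no other group. C8 carries a methyl group and a methoxy group, attached through its oxygen atom, and has no hydrogen atom. The two ends of this alkene are unlike as drawn, and the labels say which way round the reactants meet: the dimethyl-substituted carbon C7 goes to the methylene end C4, and the terminal nitrogen N3 goes to the methoxy-bearing carbon C8. Reading around the ring of the product gives C8, N3, N6, C7 and C4, a five-membered ring of two nitrogen atoms and three carbon atoms. The formal charges of the diazo compound are gone there, and N3 and N6 are joined by the double bond of the ring. In the ring C7 keeps its two methyl groups and has N6 and C4 as neighbours. C8 keeps its methyl and methoxy groups and has N3 and C4 as neighbours. Its four substituents differ, and C8 is a stereocentre, drawn in one configuration. C4 stands between C7 and C8 as the one ring carbon that still carries hydrogen atoms. Counted from the complex of the two partners, the energies are electronic, at B3LYP-D3(BJ)/def2-SVP in the gas phase; how far a bond has come is measured by the share made of its change in Wiberg bond order from end to end of the path. The barrier comes to 18.1 kcal/mol, the reaction energy to -29.4 kcal/mol. The saddle point has C7-C4 at 2.23 Å (bond order 0.33) and N3-C8 at 2.38 Å (bond order 0.24). 30%: so far, on the mean, the two forming bonds have come at the saddle point; over 657 steps of the class, computed alike, the median is 34%, and the middle eight tenths run from 27% to 39%: this step lies inside that span. Of these steps the half with a reaction energy of -23.3 kcal/mol or under has its saddle points at a median of 32%, the other half at 37%: in this class the bonds have come less far at the saddle points of the more downhill steps; this step is of the more downhill half. Taken class by class, 87 classes computed alike: the classes' saddle points lie at a median of 27% in the third with the most downhill median reaction energies (-107.9 kcal/mol to -31.5 kcal/mol), 39% in the middle third, 51% in the third at the uphill end (-9.5 kcal/mol to +39.7 kcal/mol); this step's class, at -23.3 kcal/mol, belongs to the middle third; for related steps textbooks know this direction, the more downhill the earlier the saddle point, as the Hammond postulate. A next step of this step's class has 7 points to allow for around the class's median: eight of ten or more of its steps keep within that; less far the more downhill that next step is. For steps of this kind the more reliable ωB97M-V/def2-TZVP puts the reaction energy about 8 kcal/mol lower than B3LYP-D3(BJ)/def2-SVP does, which would make it about -37 kcal/mol for this step. At ωB97M-V/def2-TZVP the median reaction energy for this step's class would be about -31 kcal/mol in place of -23.3 kcal/mol.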